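`C[S@@:2](=O)[O:3][CH2:5][C:1]#[C:4]c1ccco1`

Start with the ring of five atoms in which the bonds change, S2, O3, C5, C1 and C4, here in the step as drawn: `C[S@@:2](=O)[O:3][CH2:5][C:1]#[C:4]c1ccco1>>C[S@@:2](=O)(=[O:3])[C:4](c1ccco1)=[C:1]=[CH2:5]`.

The step drawn here, read from left to right, is a [2,3] rearrangement of a propargyl sulfinate to an allenyl sulfone.

Read the two sides with me. C4-S2 forms and C5-O3 breaks. C1-C5 rises to a double bond, and so does O3-S2. C4-C1 is drawn triple on the left and double on the right.

Now, how high is the barrier to all this? And when you quote it, which number do you mean? One saddle point can carry several. How far apart do they lie, and what separates them?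

You need a convention to begin with: what follows is electronic energy at ωB97M-V/def2-TZVP on geometries from B3LYP-D3(BJ)/def2-SVP in the gas phase, with each barrier counted from the reactant at its lowest located minimum, wherever nothing else is named. On that convention the step has a 35.9 kcal/mol barrier at ωB97M-V/def2-TZVP//B3LYP-D3(BJ)/def2-SVP in the gas phase, in electronic energy, above the reactant at its lowest located minimum.

What happens when you leave the bare electronic energy? With zero-point energy, the step has a 34.2 kcal/mol barrier at ωB97M-V/def2-TZVP//B3LYP-D3(BJ)/def2-SVP in the gas phase, in electronic energy with zero-point energy, above the reactant at its lowest located minimum. The barrier, counted from the reactant at its lowest located minimum, falls by 1.7 kcal/mol when electronic energy with zero-point energy takes the place of electronic energy at B3LYP-D3(BJ)/def2-SVP in the gas phase.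

And enthalpy? Here the step has a 34.1 kcal/mol barrier at ωB97M-V/def2-TZVP//B3LYP-D3(BJ)/def2-SVP in the gas phase, in enthalpy, above the reactant at its lowest located minimum. The barrier, counted from the reactant at its lowest located minimum, falls by 1.8 kcal/mol when enthalpy takes the place of electronic energy at B3LYP-D3(BJ)/def2-SVP in the gas phase.

Go on to free energy, and you find a 35.2 kcal/mol barrier at ωB97M-V/def2-TZVP//B3LYP-D3(BJ)/def2-SVP in the gas phase, in free energy (harmonic, 1 atm), above the reactant at its lowest located minimum. The barrier, counted from the reactant at its lowest located minimum, moves by 0.7 kcal/mol when free energy (harmonic, 1 atm) takes the place of electronic energy at B3LYP-D3(BJ)/def2-SVP in the gas phase: the two values count as about the same.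

What about the soft vibrations? The treatment of low modes after Grimme gives each vibration an entropy between that of a harmonic oscillator and that of a free rotor, closer to the rotor the softer the vibration, while zero-point energy and enthalpy stay harmonic. With it, the step has a 34.7 kcal/mol barrier at ωB97M-V/def2-TZVP//B3LYP-D3(BJ)/def2-SVP in the gas phase, in free energy (low modes after Grimme, 1 atm), above the reactant at its lowest located minimum. The barrier, counted from the reactant at its lowest located minimum, falls by 1.2 kcal/mol when free energy (low modes after Grimme, 1 atm) takes the place of electronic energy at B3LYP-D3(BJ)/def2-SVP in the gas phase.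

Then the standard state. Change it, and the harmonic treatment gives a 35.2 kcal/mol barrier at ωB97M-V/def2-TZVP//B3LYP-D3(BJ)/def2-SVP in the gas phase, in free energy (harmonic, 1 M), above the reactant at its lowest located minimum. The treatment of low modes gives a 34.7 kcal/mol barrier at ωB97M-V/def2-TZVP//B3LYP-D3(BJ)/def2-SVP in the gas phase, in free energy (low modes after Grimme, 1 M), above the reactant at its lowest located minimum.

Now hold the geometries still and change the level instead. What do you get? With the saddle point and the minima on both sides kept as optimised at B3LYP-D3(BJ)/def2-SVP, the barrier in electronic energy above the reactant at its lowest located minimum in the gas phase comes to 36.3 kcal/mol at B3LYP-D3(BJ)/def2-SVP, 35.9 kcal/mol at B3LYP/6-31G(d), 29.7 kcal/mol at B3LYP-D3(BJ)/def2-TZVP, 38.5 kcal/mol at M06-2X/def2-TZVP and 35.9 kcal/mol at ωB97M-V/def2-TZVP.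

Take the shifts one at a time. With B3LYP-D3(BJ)/def2-SVP as the reference, B3LYP/6-31G(d)//B3LYP-D3(BJ)/def2-SVP moves the barrier, counted from the reactant at its lowest located minimum, by no more than 0.4 kcal/mol, in electronic energy in the gas phase: the two values count as about the same. Next, with B3LYP-D3(BJ)/def2-SVP as the reference, B3LYP-D3(BJ)/def2-TZVP//B3LYP-D3(BJ)/def2-SVP gives a barrier, counted from the reactant at its lowest located minimum, that is 6.6 kcal/mol lower, in electronic energy in the gas phase. Then, with B3LYP-D3(BJ)/def2-SVP as the reference, M06-2X/def2-TZVP//B3LYP-D3(BJ)/def2-SVP gives a barrier, counted from the reactant at its lowest located minimum, that is 2.2 kcal/mol higher, in electronic energy in the gas phase.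

And where does the step lead? The step carries a 0.5 kcal/mol reaction energy at B3LYP-D3(BJ)/def2-SVP in the gas phase, in electronic energy, between the minima at the two ends of the path. It also carries a -12.1 kcal/mol reaction energy at ωB97M-V/def2-TZVP//B3LYP-D3(BJ)/def2-SVP in the gas phase, in electronic energy, between the minima at the two ends of the path.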